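A: How high is the barrier for this amide?

B: Begin with the drawing. `o1c(ncc1)[C@@H]1NC([C@H:2]([CH2:5]C(C)C)[N:8]([C:1](=[O:4])[c:6]2noc([cH:3]2)-c2ccc(F)cc2)[CH2:7]1)=O`

A: What moves?

B: The bond C1-N8 joins the carbonyl carbon C1 to the ring nitrogen N8 of the lactam. No bond forms or breaks: this is a rotation about the bond from carbon to nitrogen in a tertiary amide. N8 also carries C7, a methylene, and C2, which bears the isobutyl group and the lactam carbonyl.

A: Where do the figures come from?

B: The coordinates and energies were produced by the neural network potential OrbMol v2. A forecast came first, made from the drawing and the motion alone.

B: The forecaster took the donation from the N8 lone pair into the C1 carbonyl as the thing the rotation had to break. The electron-poor isoxazole on C1 offered the carbonyl little competing donation, which argued for a fairly strong amide bond, while the lactam carbonyl on C2 made N8 a somewhat poorer donor. The isobutyl group on C2 was taken to sit axial, clear of the acyl plane, leaving both rotamers comfortable. At the saddle some crowding was thought to ease, trimming the barrier, while the isoxazole nitrogen lone pair, if it pointed toward a pyramidalised N8, might add a little back. With nothing around the molecule to support the polar ground state, the forecaster settled on a barrier of moderate height and pictured N8 pyramidalising and the axis stretching at the top.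

A: What happened around N8 in the calculation?

B: C7 and C2 trade places: C7 is on the side of O4 at the outset, C2 at the finish. At the top both groups on N8 lean toward O4, one on each face of the carbonyl plane. The torsion O4-C1-N8-C7 runs from about 5° at the outset to 69° at the top and to about -165° at the finish. The torsion angle O4-C1-N8-C2 passes from about 155° at the outset to -60° at the top and to about 5° at the finish.

A: And the axis itself?

B: At the outset C1-N8 is 1.36 Å, at the top 1.44 Å, at the finish 1.36 Å. The guess of 1.44 Å for the axis at the saddle point met the computed value. At the outset the total of the bond angles around N8 is 353°, at the top about 340°, at the finish 359°.

A: Do other bonds take part?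

B: A turn about C5-C2 comes with the motion. A turn about C1-C6 comes with the motion. The twist about C1-C6 (zero when flat) reads about 10° at the top, against about 35° at the outset and about 30° at the finish.

A: Then how high is it?

B: Values are gas-phase electronic energy, measured from the first minimum, save where noted. The computation shows a barrier of 20.6 kcal/mol in electronic energy. The path began from one initial conformer. Thermal corrections yield 20.1 kcal/mol as the free energy of activation at 298 K (Grimme's treatment of low modes). The end minus the start is -0.3 kcal/mol in electronic energy, too little to call one the lower. In free energy at 298 K the end lies at -0.7 kcal/mol against the start.

A: What stands behind those energies?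

B: The potential imitates ωB97M-V in def2-TZVPD.

A: And the forecast of the barrier?

B: The guess for the barrier in electronic energy, 15.5 kcal/mol, ended up 5.1 kcal/mol too low.

A: How many routes over the top were followed?

B: Just one of the two ways over the top was computed.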